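`[H]/N=[C:1](/C)[CH2:4][CH:5](C)[NH2:3]`

C1-N3, C4-C1, C5-N3 and C5-C4 are the bonds to watch in `[H]/N=[C:1](/C)[CH2:4][CH:5](C)[NH2:3]>>C[CH:5]=[CH2:4].[H]/N=[C:1](/C)[NH2:3]`. In this step, as in every member of its class, a carbon-nitrogen bond forms, a carbon-carbon bond breaks, a carbon-nitrogen bond breaks and a carbon-carbon single bond becomes a double bond; the members are steps that start from one molecule, all from two public data sets and recomputed here. In the steps of one class the same bonds change and the same ones share an atom; the members have at most 10 non-hydrogen atoms.

The starting molecule is a single open chain of five carbons carrying two nitrogens. C1 is an imine carbon: it bears a methyl group and a double bond to a nitrogen with one hydrogen. C4 is a methylene group linking C1 to C5. C5 bears one hydrogen, a methyl group and N3, the nitrogen of a primary amine with two hydrogens. Read along the chain, the four reacting atoms run C1, C4, C5, N3, with N3 and C1 at the two ends and unbonded in the reactant. C1-N3 forms, C4-C1 breaks, C5-N3 breaks, and C5-C4 rises to a double bond. At the saddle point these atoms make up a ring of four atoms. One molecule gives two: propene, whose new double bond joins C5 and C4, and acetamidine, where C1 now bears N3 as an amino group beside the imine nitrogen.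

The two barriers are taken from the minimum at the reactant end of the path; one level serves throughout, B3LYP-D3(BJ)/def2-SVP in the gas phase, for geometries and harmonic frequencies too; in this class one molecule passes through the saddle point. A barrier with zero-point energy is the electronic barrier plus the change in the energy that vibrations retain at absolute zero. The electronic barrier of this step, 73.5 kcal/mol, becomes 70.8 kcal/mol with zero-point energy: the correction amounts to -2.7 kcal/mol. -2.6 kcal/mol is the median correction over 387 of the class's steps, and -3.4 kcal/mol to -1.6 kcal/mol holds four in five of them; the step told here lies inside that range. An estimate for a further step of the class: its electronic barrier with 2.6 kcal/mol taken off, give or take 1.0 kcal/mol; at least four counted steps in five bear that out. What the median correction gives here, 70.9 kcal/mol, misses the computed 70.8 kcal/mol by 0.1 kcal/mol: inside the margin.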